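`C/[CH:9]=[CH:7]/C.C[NH:2][CH:14]=O>>C[C@H:9]([CH:14]=O)[C@H:7](C)[NH:2]C` is the first reaction, and `C[CH3:8].C[C:10]([N:12]=[C:6]=N)=[CH2:5]>>[H]/N=[C:6](/[N:12]=[C:10](C)[CH3:5])[CH2:8]C` is the second reaction. How do the barrier of the alkene's insertion into the carbon-nitrogen bond of a formamide and the barrier of ethane's addition to a carbodiimide stand against each other in electronic energy, and how in free energy?

The first reaction starts from an alkene and a formamide. The alkene is a chain of four carbons with its double bond in the middle: C7 and C9 share that double bond, and each bears one methyl group and one hydrogen. The formamide has its carbonyl group at C14, which also bears a hydrogen. C14 is bonded to N2, and N2 bears a methyl group and a hydrogen. Bonds to hydrogen in the alkene sit on C7, C9 and the methyl groups; those in the formamide sit on C14, N2 and the methyl group of N2.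

Three changes make up the insertion. N2-C14 breaks, C14-C9 forms and N2-C7 forms, and C9-C7 drops to a single bond. The carbonyl carbon and the nitrogen of the formamide part company and end up on neighbouring carbons of the chain. The product is a chain of four carbons with single bonds throughout, an aldehyde group on C9 and a methylamino group on C7. C7 and C9 each bear four different groups in the product. The reacting atoms at the transition state form a ring of four atoms: N2, C14, C9 and C7.

The second reaction starts from ethane and a carbodiimide. C8 is one of the two carbons of ethane, and H8 is one of the hydrogens on C8. The carbodiimide has its central carbon C6 double bonded to two nitrogens: an outer one that bears a hydrogen, and N12. N12 is bonded to C10, and C10 bears a methyl group and is double bonded to the methylene carbon C5. Ethane has bonds to hydrogen on both carbons; the carbodiimide has them on C5, on the methyl group of C10 and on the outer nitrogen.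

Here the hydrogen changes its carbon and the double bonds shift along the chain. C8-H8 breaks, C5-H8 forms and C8-C6 forms. C5-C10 drops to a single bond, C10-N12 rises to a double bond and C6-N12 drops to a single bond. In the product C5 is a methyl group, and C10 bears two methyl groups and its double bond to N12. C6 bears the ethyl group that contains C8, the single bond to N12, and the outer nitrogen, still double bonded and still with its hydrogen. The reacting atoms at the transition state form a ring of six atoms: H8, C8, C6, N12, C10 and C5.

The drawings share a plan and part in their atoms. Each reaction forms two bonds and breaks one, one of the new bonds is a carbon-carbon bond, and a carbon-carbon double bond ends as a single bond. The bond that breaks joins carbon to nitrogen in the first reaction and carbon to hydrogen in the second reaction. The first drawing has one nitrogen and one oxygen, the second two nitrogens and no oxygen. The first reaction ends with an aldehyde group and an amine, the second with two carbon-nitrogen double bonds.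

Side by side, in the second reaction a hydrogen is among the atoms whose bonds form or break, in the first reaction none is; both start from two molecules and end as one; the two are paired because their electronic barriers lie within 5.0 kcal/mol, their heavy atoms within three, they share no molecule and are not of one class.

All barriers here stand at ωB97M-V/def2-TZVP on geometries from B3LYP-D3(BJ)/def2-SVP in the gas phase; each barrier is counted from the separated molecules. A frequency calculation at B3LYP-D3(BJ)/def2-SVP gives the zero-point and thermal terms; the temperature is 298.15 K.

The barrier of the first reaction, kind by kind, in kcal/mol: 58.1 (electronic energy), 58.8 (with zero-point energy), 57.9 (enthalpy), 71.2 (free energy, harmonic, 1 atm), 69.5 (free energy, low modes after Grimme, 1 M).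

From electronic energy to free energy, the second reaction's barrier in kcal/mol reads 57.1 (electronic energy), 55.9 (zero-point energy added), 55.0 (enthalpy), 66.8 (free energy, harmonic, 1 atm), 65.1 (free energy, low modes after Grimme, 1 M).

At 298.15 K a move of the standard state from 1 atm to 1 M takes 1.9 kcal/mol (RT ln 24.46) off both free-energy barriers: two molecules become one saddle point in each reaction. What is left of the last step once the standard state is set aside, about +0.2 in the first reaction and about +0.1 kcal/mol in the second, is the low modes' treatment after Grimme.

In electronic energy the two barriers lie within 1.0 kcal/mol of each other; in free energy (low modes after Grimme, 1 M) the first reaction's is the higher by 4.4 kcal/mol.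

Zero-point energy changes the first reaction's barrier less the second's by +1.9, the step to enthalpy by 0.0, the step to free energy by +1.5 and the last step by 0.0 kcal/mol: +3.4 kcal/mol in all, from +1.0 kcal/mol in electronic energy to +4.4 kcal/mol in free energy (low modes after Grimme, 1 M); a plus raises the first reaction's barrier against the second's.

Of the four steps zero-point energy moves the gap most; in 57 of every 100 pairs of this kind (a hydrogen at the changing bonds in one reaction alone; both from two molecules to one) chosen as this one is, computed alike, in which one step leads at all, the same step leads.

Adding zero-point energy moves the second reaction's barrier by -1.2 and the first reaction's by +0.7 kcal/mol: the second reaction's step is the lower.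

C8-H8 sits in the ethane of the second reaction, joining one of its carbons to the hydrogen that ends up on C5.

Counted off the drawings, the first reaction has thirteen bonds to hydrogen at its start and the second twelve.

The first reaction has thirteen modes above 2,500 cm-1 in the two separate molecules and thirteen at the saddle point; the second has twelve and eleven; in both the first count equals the number of bonds to hydrogen atoms; in the second reaction one bond to hydrogen breaks, C8-H8, and one such mode is missing at the saddle point; in the first reaction none breaks and none is missing.

The first reaction's zero-point step has -0.4 from the modes above 2,500 cm-1 and +1.1 kcal/mol from all other modes together, the second's -4.8 and +3.6 kcal/mol: the part of the modes above 2,500 cm-1 is the lower in the second reaction.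

The zero-point step is the lower where a hydrogen is among the atoms whose bonds form or break, as in 67 of 100 pairs of this kind; here every pair of the kind is counted, whichever step leads, and only the two zero-point steps are compared.

Stretches of bonds to hydrogen make up the modes above 2,500 cm-1; the second reaction's saddle point has one such stretch fewer than the two separate molecules, that of the bond to hydrogen that breaks, and that stretch's zero-point energy comes off the barrier; of the gap of 4.4 kcal/mol that the modes above 2,500 cm-1 put between the two zero-point steps, all other modes together close 2.5 kcal/mol again.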